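Which bonds have to be made and broken in `C/[N+:5]([O-:1])=[CH:7]/C#N.CS(=O)(=O)[C:6]#[N:2]>>CS(=O)(=O)[C:6]1=[N:2][C@@H:7](C#N)[N:5](C)[O:1]1`, and how high is the barrier of that step?

As drawn, from left to right, this step is a 1,3-dipolar cycloaddition of a nitrone to a nitrile.

Two bonds have to be made, C7-N2 and O1-C6, and none of the drawn bonds is broken outright. C7-N5 drops to a single bond, and the triple bond N2-C6 becomes a double bond.

The left-hand molecule is a nitrone. Its N5 carries a formal positive charge and a methyl group, is joined to O1, which carries the formal negative charge, and is double-bonded to C7. C7 carries one hydrogen and a cyano group, and that cyano group stays untouched in the step. The right-hand molecule is methanesulfonyl cyanide: C6 carries the methylsulfonyl group through its sulfur and is triple-bonded to N2. O1 and C7 are the two ends of the nitrone that take up new bonds, and C6 and N2 are the two nitrile atoms that receive them. The pairing as drawn puts O1 on C6, the carbon with the sulfonyl group, and C7 on N2, the nitrile nitrogen. At the saddle point the reacting atoms form a ring of five atoms.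

The product holds a new five-membered ring, and both formal charges are gone. In it C6 bears the methylsulfonyl group, O1 and a double bond to N2, while C7, now a stereocentre, bears hydrogen, the cyano group, N2 and N5.

On geometries from B3LYP-D3(BJ)/def2-SVP throughout: electronic energies in the gas phase, with barriers from the separated molecules. The barrier of this step: 6.2 kcal/mol at B3LYP-D3(BJ)/def2-SVP; 12.0 kcal/mol at B3LYP-D3(BJ)/def2-TZVP; the move, +5.8 kcal/mol. That move has a median of +4.9 kcal/mol in its class (49 steps computed alike) and runs from +4.1 kcal/mol to +5.5 kcal/mol in eight of ten: this step lies over the upper end of that span. In eight of ten or more of these steps the class's median, added to the barrier at B3LYP-D3(BJ)/def2-SVP, gave the barrier at B3LYP-D3(BJ)/def2-TZVP to within 0.8 kcal/mol: on a next step of the class computed alike allow for that much. For this step the sum is 11.1 kcal/mol and the barrier at B3LYP-D3(BJ)/def2-TZVP 12.0 kcal/mol: 0.9 kcal/mol apart, outside the allowance; without the median added the miss is 5.8 kcal/mol; this step is itself among the 49 steps counted.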